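The bond to be made in `FC(F)(F)[C:3](=[O:5])[CH-:8][N+:4]#[C:9]c1ccncc1>>FC(F)(F)[c:3]1[o:5][c:9](-c2ccncc2)[n:4][cH:8]1` is C9-O5, and none has to break outright. O5 is the carbonyl oxygen on C3, and C3 also bears the trifluoromethyl group. C3 is joined to C8, the carbon with the formal negative charge and one hydrogen. C8 is joined to the positively charged N4, and N4 is tied by a triple bond to C9, which carries the pyridine ring. As drawn, from left to right, this step is a ring closure of a C-acyl nitrile ylide to an oxazole. The oxazole of the product `FC(F)(F)[c:3]1[cH:8][n:4][c:9](-c2ccncc2)[o:5]1` is a five-membered ring. Closing it demands a reorganisation of the bonds along the chain: C3-O5 drops to a single bond, C8-C3 gains double-bond character, and C9-N4, drawn triple in the reactant, ends as a bond of the ring.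

In what comes next, by bond order is meant the Wiberg bond order in the IAO basis, by charge the IAO charge, at B3LYP-D3(BJ)/def2-SVP. How close have O5 and C9 come when the saddle point is reached? How far has the new bond grown there, and how far have its neighbours along the chain moved? Does charge shift on the two atoms that meet?

The optimised saddle point has C9-O5 measuring 2.49 Å at the transition state, against C9-O5 measuring 1.36 Å at the product end of the path. The forming bond has a bond order of 0.17 for C9-O5 at the transition state, and C9-O5 stands at 10% of its change in bond order. Around the ring, the calculation finds a bond order of 1.26 for C8-C3, a bond order of 2.23 for C9-N4 and a bond order of 1.61 for C3-O5. This is an early transition state. For the two atoms that meet, the path starts with O5 with a charge of -0.45 e at the reactant end of the path and C9 with a charge of 0.19 e. The saddle point then has O5 with a charge of -0.46 e at the transition state and C9 with a charge of 0.23 e.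

How high is the climb to this point? Here the level is B3LYP-D3(BJ)/def2-TZVP//B3LYP-D3(BJ)/def2-SVP in the gas phase, energies are told in free energy (harmonic, 1 atm) and a barrier is measured from the reactant at its lowest located minimum, save where something else is named. The calculation arrives at a barrier that comes to 3.3 kcal/mol in free energy (harmonic, 1 atm) above the reactant at its lowest located minimum at B3LYP-D3(BJ)/def2-TZVP//B3LYP-D3(BJ)/def2-SVP in the gas phase. What does a continuum of acetonitrile do to this climb? Going from the gas phase to the SMD (solvation model based on density) continuum model of acetonitrile at B3LYP-D3(BJ)/def2-SVP, in electronic energy, raises the barrier, counted from the reactant at its lowest located minimum, by 2.3 kcal/mol. Where, finally, does the step end once the ring has closed? The closed ring has C9-O5 measuring 1.36 Å at the product end of the path, and the energy of the whole step is given by a reaction energy of -32.1 kcal/mol in free energy (harmonic, 1 atm) between the reactant and the product, each at its lowest located minimum at B3LYP-D3(BJ)/def2-TZVP//B3LYP-D3(BJ)/def2-SVP in the gas phase. For steps of this kind the more reliable ωB97M-V/def2-TZVP puts the reaction energy about 10 kcal/mol lower than B3LYP-D3(BJ)/def2-TZVP does, which would make it about -42 kcal/mol in free energy for this step.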